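`Br[c:3]1o[cH:7][cH:8][cH:5]1.O=C[C:9](Cl)=[CH2:1]`

A student asks: with four different groups on C3 of the furan, what else changes along with the barrier of this cycloaddition?

Let us begin with the drawn structures and take the bromo member, `Br[c:3]1o[cH:7][cH:8][cH:5]1.O=C[C:9](Cl)=[CH2:1]>>O=C[C@:9]1(Cl)[C@@H:7]2O[C@@:3](Br)([CH:5]=[CH:8]2)[CH2:1]1`, as our model. On one side stands `Br[c:3]1[cH:5][cH:8][cH:7]o1`, a furan in which C3 and C7 are the two carbons bonded to the ring oxygen. C3 carries the bromine and C7 a hydrogen. C5 and C8 lie between them, each with a hydrogen of its own. On the other side stands `[CH2:1]=[C:9](Cl)C=O`, in which C1 is a methylene end and C9 carries a chlorine atom and an aldehyde group. All four members share this second molecule.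

Two bonds form, C3-C1 and C7-C9. C1-C9 drops to a single bond, C3-C5 drops to a single bond, C8-C7 drops to a single bond, and C5-C8 rises to a double bond. The reacting atoms form a ring of six atoms at the transition state. In the product, `O=C[C@@:9]1(Cl)[CH2:1][C@:3]2(Br)[CH:5]=[CH:8][C@H:7]1O2`, the ring oxygen bridges C3 and C7.

What differs between the members is the group on C3, and C3 is itself a reacting atom. The chloro member has `Cl[c:3]1[cH:5][cH:8][cH:7]o1`, with chlorine where the bromo member has bromine. The methoxy member, `CO[c:3]1[cH:5][cH:8][cH:7]o1`, joins C3 to an oxygen atom, and the ethyl member, `CC[c:3]1[cH:5][cH:8][cH:7]o1`, joins it to a carbon atom. Sorted by the atom bound to C3, the bromo and chloro members form a halogen pair, while the methoxy and ethyl members each stand alone. C7 keeps its hydrogen in every member, and C9 keeps its chlorine and aldehyde group, so the variation sits at one end of the diene only.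

Three questions now lie open. How high is each barrier? Does the reaction energy go along with it? And how do the two new bonds stand at each transition state?

A word on the energies to come: energies are given in electronic energy at ωB97M-V/def2-TZVP//B3LYP-D3(BJ)/def2-SVP in the gas phase, unless something else is named, and a barrier is counted from the separated molecules. The four members line up like this, in rising order of the barrier in electronic energy above the separated molecules at ωB97M-V/def2-TZVP//B3LYP-D3(BJ)/def2-SVP in the gas phase: the methoxy member, 15.8 kcal/mol, and the ethyl member, 16.2 kcal/mol, about the same; the bromo member, 17.6 kcal/mol, and the chloro member, 17.6 kcal/mol, about the same. The series spans a range of 1.8 kcal/mol between the lowest and the highest value of the barrier in electronic energy above the separated molecules at ωB97M-V/def2-TZVP//B3LYP-D3(BJ)/def2-SVP in the gas phase in the series.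

Now the reaction energies, group by group. In the halogen pair we meet a reaction energy of -16.5 kcal/mol in electronic energy between the separate, relaxed molecules of the two sides at ωB97M-V/def2-TZVP//B3LYP-D3(BJ)/def2-SVP in the gas phase for the bromo member. Beside it stands a reaction energy of -16.6 kcal/mol in electronic energy between the separate, relaxed molecules of the two sides at ωB97M-V/def2-TZVP//B3LYP-D3(BJ)/def2-SVP in the gas phase for the chloro member. The oxygen-bound group comes with a reaction energy of -17.6 kcal/mol in electronic energy between the separate, relaxed molecules of the two sides at ωB97M-V/def2-TZVP//B3LYP-D3(BJ)/def2-SVP in the gas phase for the methoxy member. The carbon-bound group comes with a reaction energy of -15.0 kcal/mol in electronic energy between the separate, relaxed molecules of the two sides at ωB97M-V/def2-TZVP//B3LYP-D3(BJ)/def2-SVP in the gas phase for the ethyl member. Does the reaction energy go along with the barrier here?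

Among the four members, in two of the three pairs that differ in both, the lower barrier in electronic energy above the separated molecules at ωB97M-V/def2-TZVP//B3LYP-D3(BJ)/def2-SVP in the gas phase goes with the higher reaction energy between the separate, relaxed molecules of the two sides, in the other one with the lower: the two do not go one way together; in one further pair the barrier differs though the reaction energy does not.

Let us turn to the geometry of the saddle point. Take C7-C9, the new bond at the diene end that carries a hydrogen in every member. In rising order of the length of C7-C9 at the transition state: the methoxy member, 2.41 Å; the chloro member, 2.54 Å, and the bromo member, 2.56 Å, and the ethyl member, 2.56 Å, about the same.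

How far have the new bonds come? For that we need a measure: the bond orders are of Wiberg's kind, in the IAO basis, at B3LYP-D3(BJ)/def2-SVP. As for the place on the path, the transition state is central in all four members. Look at the oxygen-bound group: C3-C1 has made 56% of its change in bond order at the transition state of the methoxy member, and C7-C9 has made 28% of its change in bond order. With the carbon-bound group on C3, C3-C1 has made 62% of its change in bond order at the transition state of the ethyl member, and C7-C9 has made 23% of its change in bond order. In the halogen pair, at the transition state of the bromo member, C7-C9 is less advanced than C3-C1, and the two forming bonds have made 41% of their change in bond order on average at the transition state of the bromo member. For its partner, C3-C1 is further along than C7-C9 at the transition state of the chloro member, and the two forming bonds have made 41% of their change in bond order on average at the transition state of the chloro member.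

How evenly do the two bonds change across all four members? In rising order of the synchronicity at the transition state: the ethyl member, 0.54, and the bromo member, 0.56, and the chloro member, 0.57, about the same; the methoxy member, 0.67.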